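The starting material, `COC(OC)/[CH:6]=[CH:5]/[O:4][CH2:9][CH:1]=[CH2:8]`, is an ether that joins two unsaturated fragments through O4. On one side of that oxygen lies the vinyl unit: C5 bears O4 and a hydrogen, and its partner C6 bears a hydrogen and a dimethoxymethyl group, with the two substituents on the C5-C6 double bond drawn trans. On the other side lies an unsubstituted allyl unit, with C9 bound to O4, then C1, then the terminal methylene C8. The dimethoxymethyl group is the one substituent beside the reacting atoms, and it stands on the carbon that is to make the new bond.

Drawn with atom labels, the rearrangement is `COC(OC)/[CH:6]=[CH:5]/[O:4][CH2:9][CH:1]=[CH2:8]>>COC(OC)[C@@H:6]([CH2:8][CH:1]=[CH2:9])[CH:5]=[O:4]`. C6-C8 forms and O4-C9 breaks. C5-O4 rises to a double bond and C9-C1 rises to a double bond, while C6-C5 drops to a single bond and C1-C8 drops to a single bond. The product, `[CH2:9]=[CH:1][CH2:8][C@@H:6]([CH:5]=[O:4])C(OC)OC`, is an aldehyde that keeps the dimethoxymethyl group on C6, now joined to the allyl chain through C8. Both paths change the same bonds and end at the same drawn product. What separates them is a name: the atoms O4, C5, C6, C8, C1 and C9 form a ring of six atoms at the transition state, a boat on one path and a chair on the other.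

The forecaster reasoned that the chair would hold the dimethoxymethyl group on C6 in a pseudo-equatorial position away from the rest of the ring. It argued that the boat would force that group into an eclipsed relation with the allyl terminus and, mistakenly, that it would bring hydrogens on C9 and C6 into close contact; the boat's flagpole positions are in fact C5 and C1. The forecaster judged that nothing in this substrate would remove the usual preference for the chair. The forecaster expected that the chair transition state would lie clearly below the boat, and that the gap would fall in the typical range for simple Claisen systems.

Barriers are counted from the reactant at its lowest located minimum; unless something else is named they are given in electronic energy, in the gas phase, at ωB97M-V/def2-TZVP//B3LYP-D3(BJ)/def2-SVP. On the order of the two paths, the blind forecast that the chair path would have the lower barrier holds: the barrier in electronic energy above the reactant at its lowest located minimum at ωB97M-V/def2-TZVP//B3LYP-D3(BJ)/def2-SVP in the gas phase on the chair path, 31.7 kcal/mol, is lower than that on the boat path, 36.5 kcal/mol. The blind forecast of 5.0 kcal/mol for the gap by which the chair path would lie below the other, both barriers taken in electronic energy above the reactant at its lowest located minimum at ωB97M-V/def2-TZVP//B3LYP-D3(BJ)/def2-SVP in the gas phase, came out 0.2 kcal/mol too large, which counts as a hit.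

In the calculation, the chair path is favoured over the boat path, of the paths computed: the barrier in electronic energy above the reactant at its lowest located minimum at ωB97M-V/def2-TZVP//B3LYP-D3(BJ)/def2-SVP in the gas phase of the chair path lies 4.8 kcal/mol below that of the boat path. Next comes the energy of the overall change: the reaction energy in electronic energy between the separate, relaxed molecules of the two sides at ωB97M-V/def2-TZVP//B3LYP-D3(BJ)/def2-SVP in the gas phase on the boat path, -18.1 kcal/mol, and that on the chair path, -17.7 kcal/mol, are about the same.

Where the two transition states differ is a matter for the bonds. To compare them bond by bond: by bond order is meant the Wiberg bond order in the IAO basis, by charge the IAO charge, at B3LYP-D3(BJ)/def2-SVP. As to position on the path, the transition state is central in both paths. The bond that breaks and the bond that forms can now be taken on each path in turn. O4-C9 is further along than C6-C8 at the boat transition state. At the chair transition state, O4-C9 is further along than C6-C8. For the breaking bond, the share of its change in bond order that O4-C9 has made at the chair transition state, 52%, is smaller than that at the boat transition state, 59%. The remaining comparisons concern the forming bond and four of the reacting atoms: the two paths are about the same in the share of its change in bond order that C6-C8 has made, the charge on C6, the charge on O4, the charge on C9 and the charge on C8, all at the transition state. The calculation also holds a second pair of barriers, and there the barrier in electronic energy above the reactant at its lowest located minimum at B3LYP-D3(BJ)/def2-SVP in the gas phase on the chair path, 26.2 kcal/mol, is lower than that on the boat path, 30.2 kcal/mol.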